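On seeing `CC(C)(C)O[C@@:4](Oc1ccccc1)([O-:10])[NH2+:8][C@@H](C(C)C)CC(=S)N[C@H](CC(O)=O)C.[nH:2]1cccc[c:1]1=[O:11]>>O([C@@:4]([OH:10])(OC(C)(C)C)[NH:8][C@H](CC(=S)N[C@@H](C)CC(=O)O)C(C)C)c1ccccc1.c1cc[n:2][c:1](c1)[OH:11]` the forecaster thought of the pyridone as a shuttle for two protons.

The step is a proton relay via 2-pyridone that turns a zwitterionic tetrahedral adduct into the neutral form.

What do the drawn structures fix? In the substrate N8 carries H8, a second hydrogen and a positive charge, and O10 on C4 carries the negative charge. C4 also bears the phenoxy and tert-butoxy groups. The pyridone holds H2 on N2 and O11 on C1. In the products the former H2 is bonded to O10 and the former H8 to O11, so O10-H2 and H8-O11 form while N8-H8 and N2-H2 break.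

How high should the barrier be? The forecaster argued that a charge-separated adduct should be very unstable in the gas phase. It reasoned that neutralising that adduct should be strongly downhill. It also assumed short contacts between the partners in advance of the transfer. It concluded that these two points should keep the barrier down. It thought that zero-point loss in the two stretching modes could shrink the barrier further.

How far should each proton have moved at the transition state? The forecaster reasoned that O10 was by far the strongest base present and that the pyridone hydrogen was fairly acidic. It expected H2 to be the more advanced of the two protons, with N2-H2 clearly stretched. It thought that negative charge gathering on the pyridone should make O11 more basic and draw H8. It judged that H8 should belong mainly to N8 at the saddle point, and that H8-O11 should remain a mere contact.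

Now the energies. The origin of the coordinates and energies is a neural network potential named OrbMol v2. The measure is gas-phase free energy (1 atm, 298 K, low modes after Grimme), from the minimum on the reactant side; in that minimum the molecules lie together as a single complex. The step comes with a reaction energy of -0.6 kcal/mol, from start to end of the path, the products lying together as one complex. At this level, from complex to complex, the step is less downhill than the forecaster expected. The climb comes out as a 2.7 kcal/mol barrier. The blind forecast of 3.0 kcal/mol for the barrier lay 0.3 kcal/mol too high. Just one starting conformer and arrangement of the partners was followed.

What does the saddle point look like in terms of bonding? Bond orders are Wiberg values, taken from GFN2-xTB. Around H2 the computation shows N2-H2 with a bond order of 0.58 in the transition state, beside O10-H2 with a bond order of 0.30. Around H8 it has N8-H8 with a bond order of 0.32, beside H8-O11 with a bond order of 0.54. The guess that H2 would lead, with H8 still mainly on N8, did not hold: H8 is the more advanced proton. The two carbon-oxygen bonds at the receiving oxygens appear as C4-O10 with a bond order of 1.17 and O11-C1 with a bond order of 1.29.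

What of the distances around H2? The reactant has an N2-H2 length of 1.04 Å at the path's start, and the computed saddle point has N2-H2 of length 1.16 Å in the transition structure. The forecast of 1.20 Å for N2-H2 proved 0.04 Å too long. O10 receives H2: the transition state has O10-H2 of length 1.33 Å in the transition state, and the product has O10-H2 of length 1.00 Å at the path's end.

And the distances around H8? The reactant has an N8-H8 length of 1.05 Å at the path's reactant end, and the transition state has an N8-H8 separation of 1.39 Å in the transition state. N8-H8 at the saddle, 1.39 Å, is longer than N2-H2, 1.16 Å. O11 receives H8: the product has H8-O11 of length 0.99 Å in the path's last minimum, and the transition state has H8-O11 measuring 1.14 Å in the transition structure. The guess of 1.50 Å for H8-O11 was 0.36 Å too long. The potential imitates ωB97M-V in def2-TZVPD. The energy of the saddle point was lowered by three tenths of a kcal/mol, to agree with DFT on related steps.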